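`C[CH:7](C)[C:6](C)(C)[O:1][CH:5]=[O:3]`

You are looking for three bonds, H7-O3, H7-C7 and C6-O1, in this step: `C[CH:7](C)[C:6](C)(C)[O:1][CH:5]=[O:3]>>C[C:7](C)=[C:6](C)C.[O:1]=[CH:5][OH:3]`. As drawn, from left to right, this step is an ester pyrolysis (syn elimination of an acid from a carboxylic or carbonic ester). What stands on the left? One molecule, `C[CH:7](C)[C:6](C)(C)[O:1][CH:5]=[O:3]`, a formate ester: O1 links C6 to the formyl carbon C5, and C5 carries one hydrogen and the doubly bonded O3. What sits at the two neighbouring carbons? C6 bears two methyl groups besides O1, and C7 bears two methyl groups besides H7. And on the right? Two molecules: the alkene `C[C:7](C)=[C:6](C)C`, with four methyl groups on its double bond, and formic acid, `[O:1]=[CH:5][OH:3]`. Which bonds are new, and which are gone? H7 passes from C7 to O3: H7-C7 breaks and H7-O3 forms. C6-O1 breaks as well. C7-C6 rises to a double bond, O1-C5 rises to a double bond, and C5-O3 drops to a single bond. Reaction energies are differences between the separate, relaxed molecules of the two sides; the geometries come from B3LYP-D3(BJ)/def2-SVP and stay the same at both levels; the comparison is of electronic energies in the gas phase. At B3LYP/def2-SVP this step's reaction energy is 12.4 kcal/mol; at B3LYP-D3(BJ)/def2-SVP it is 18.7 kcal/mol; that is a shift of +6.3 kcal/mol. Over 220 counted steps of this class, the median shift is +4.8 kcal/mol and eight of ten fall between +3.9 kcal/mol and +6.5 kcal/mol; this step, one of those counted, lies inside that span. With a further step of this class in hand, add 4.8 kcal/mol to its reaction energy at B3LYP/def2-SVP to estimate the one at B3LYP-D3(BJ)/def2-SVP, allowing 1.7 kcal/mol (how far that span reaches from its median); what the margin covers is the shift's spread among the counted steps, not the error of either level. Applied to this step, the rule turns 12.4 kcal/mol into 17.2 kcal/mol (plus 4.8 kcal/mol); the calculation at B3LYP-D3(BJ)/def2-SVP has 18.7 kcal/mol, 1.5 kcal/mol away, inside the margin.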